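`N#C[C:4]1(C#N)[CH2:9][N:7]1c1ccncc1>>N#C[C-:4](C#N)[N+:7](c1ccncc1)=[CH2:9]`

`N#C[C:4]1(C#N)[CH2:9][N:7]1c1c(F)c(F)c(F)c(F)c1F>>N#C[C-:4](C#N)[N+:7](c1c(F)c(F)c(F)c(F)c1F)=[CH2:9]`

The two reactions shown share their class: either one, taken from left to right as drawn, is a ring opening of an aziridine to an azomethine ylide.

Both reactions share one reacting core, and the labels C4, C9 and N7 mark the same atoms in each. On the left-hand side of either reaction stands a neutral three-membered ring built from these three atoms: C4 carries two cyano groups, C9 is a methylene carbon, and N7 is the ring nitrogen. On the right-hand side stands an open chain with N7 as its central atom, joined to C4 at one end and to C9 at the other. The ring is gone there, as C4-C9 is lost. N7-C9 rises to a double bond. No bond appears between atoms that were unjoined on the left-hand side. The right-hand side also carries two formal charges, negative on C4 and positive on N7.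

One group separates the two reactions. In the 4-pyridyl member it is a six-membered aromatic ring whose nitrogen stands opposite the carbon bound to N7. In the pentafluorophenyl member it is a benzene ring with a fluorine atom on each of the five remaining carbons. On both sides of each reaction, this group is bound directly to N7, an atom whose bonds change, and it lies one atom away from C4 and from C9. Its remaining ring atoms lie further off.

At neither level is a structure relaxed again: reactants and products stand as optimised at B3LYP-D3(BJ)/def2-SVP; only the level changes; the reaction energies stay electronic and in the gas phase; right-hand side less left-hand side, taken between the reactant and the product, each at its lowest located minimum: that is either member's reaction energy; which member has the lower, that is the more negative, reaction energy is said only for differences above 1.0 kcal/mol.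

The 4-pyridyl member's reaction energy at B3LYP-D3(BJ)/def2-SVP amounts to 1.0 kcal/mol, the pentafluorophenyl member's to 2.3 kcal/mol: a difference of 1.3 kcal/mol, and the 4-pyridyl member lies lower.

At B3LYP-D3(BJ)/def2-TZVP, 0.3 kcal/mol is computed as the reaction energy of the 4-pyridyl member, 1.5 kcal/mol as that of the pentafluorophenyl member; the difference comes to 1.2 kcal/mol, and the lower value belongs to the 4-pyridyl member.

The difference, the pentafluorophenyl member's reaction energy less the 4-pyridyl member's, is what a formal exchange would cost or give: the pentafluorophenyl member's reaction forwards together with the 4-pyridyl member's backwards.

The step from B3LYP-D3(BJ)/def2-SVP to B3LYP-D3(BJ)/def2-TZVP changes the reaction energy of the 4-pyridyl member by -0.7 kcal/mol and that of the pentafluorophenyl member by -0.8 kcal/mol; that takes the difference from +1.3 kcal/mol to +1.2 kcal/mol: a change of 0.1 kcal/mol.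

In this class, where 90 pairs of 50 reactions are counted, by size, reaction energies shift by 0.7 kcal/mol in the median and differences change by 0.1 kcal/mol; eight in ten differences change by no more than 0.1 kcal/mol; a lower member can be named at B3LYP-D3(BJ)/def2-SVP in 46 pairs: at B3LYP-D3(BJ)/def2-TZVP the same member is lower in 46, the other in none, and the call is too close in none; this pair is part of that count.

For one more pair from the class, the difference at B3LYP-D3(BJ)/def2-SVP serves as the estimate at B3LYP-D3(BJ)/def2-TZVP, to within 0.1 kcal/mol eight times out of ten; the lower member stays the lower in 46 of 46 pairs that can be ranked; the 0.1 kcal/mol of a difference compares with 0.7 kcal/mol for a reaction energy on its own: at least double; agreement between the two settings is counted; the accuracy of either level is a separate matter.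

This pair: a change of 0.1 kcal/mol in the difference, within the 0.1 kcal/mol that covers eight pairs in ten; at B3LYP-D3(BJ)/def2-SVP as at B3LYP-D3(BJ)/def2-TZVP, the lower reaction energy belongs to the 4-pyridyl member.

How often such an estimate holds was counted on some computed cases of the class; for further cases it may hold less often.

The reaction energies are better taken from ωB97M-V/def2-TZVP, which on the same geometries gives +9.1 kcal/mol for the 4-pyridyl member and +10.8 kcal/mol for the pentafluorophenyl member.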